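The bonds to be made and broken can all be read from the drawn reaction: `C[CH:4]=[C:7]=O.CC[CH:5]=[O:1]>>CC[C@@H:5]1[C@H:4](C)[C:7](=O)[O:1]1`. Two bonds have to be made. C4-C5 forms between the two partners, and C7-O1 forms between them as well. Nothing is broken outright, yet two double bonds are given up: C4-C7 drops to a single bond, and C5-O1 drops to a single bond.

On the left stands a ketene, `C[CH:4]=[C:7]=O`. In it C7 is the central carbon of a chain of two double bonds, tied to C4 on one side and to its own oxygen on the other. C4 carries a methyl group and one hydrogen. Beside it stands an aldehyde, `CC[CH:5]=[O:1]`, whose carbonyl carbon C5 carries an ethyl group and one hydrogen and whose carbonyl oxygen is O1. Neither partner has a stereocentre as drawn.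

Now walk round the product, `CC[C@@H:5]1[C@H:4](C)[C:7](=O)[O:1]1`. From C5 the ring runs to C4, from C4 to C7, from C7 to O1 and from O1 back to C5, so these four atoms close a four-membered ring. C7 keeps the oxygen it came with, now as the one carbonyl group of the product, and O1 ties C7 to C5, which puts an ester group inside the ring. C4 still carries its methyl group and C5 its ethyl group, and each of these two carbons is now a stereocentre with its configuration drawn. Nothing leaves: all six carbons and both oxygens of the two partners end up in the one product, so the bookkeeping is finished once the ring is shut.

What does it take to reach that ring? No structure was relaxed in a solvent: each number there rests on single points at the gas-phase geometries and is set against the gas phase; energies are electronic, at B3LYP-D3(BJ)/def2-SVP, the barrier counted from the complex of the two partners; 0.5 kcal/mol or less counts as about the same. For this step the calculation gives a barrier of 24.3 kcal/mol in the gas phase. In acetonitrile the conductor-like model lowers the barrier by 1.2 kcal/mol and SMD lowers it by 1.5 kcal/mol. In toluene the conductor-like model lowers the barrier by 0.6 kcal/mol and SMD lowers it by 0.8 kcal/mol. In the conductor-like model the barrier comes out 0.6 kcal/mol lower in acetonitrile than in toluene. Charges are IAO charges. The labelled atoms, as drawn, are C4 and C7 of the ketene and C5 and O1 of the aldehyde; at them C4-C5 forms, C7-O1 forms, C4-C7 drops to a single bond and C5-O1 drops to a single bond. Signs aside, the labelled atoms bear about as much charge at the transition state as at the reactant end of the path. In every 100 steps computed alike whose labelled atoms bear about as much charge, signs aside, at the transition state, acetonitrile in the conductor-like model lowers the barrier in 51, raises it in 16 and leaves it about the same in 33: this step belongs to the 51 with the lower barrier; in SMD acetonitrile lowers this step's barrier.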